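`CO[C:9]([CH:3]=[CH2:6])=[CH2:5].O=C/[CH:8]=[CH:4]/Cl`

The question is how the barrier of one ring closure changes when the group on a single diene carbon is exchanged, and which other quantity changes along with it.

The position that varies is C9, and six groups are tried there: methoxy, acetoxy, ethyl, cyclopropyl, methylsulfonyl and trifluoromethyl. The second reactant stays the same throughout: it is `O=C/[CH:8]=[CH:4]/Cl`, whose alkene carbons are C8, bearing the formyl group, and C4, bearing the chlorine. With the methoxy member as the model, the labelled reaction is `CO[C:9]([CH:3]=[CH2:6])=[CH2:5].O=C/[CH:8]=[CH:4]/Cl>>CO[C:9]1=[CH:3][CH2:6][C@@H:4](Cl)[C@H:8](C=O)[CH2:5]1`.

All six members share one bond change. The diene is the chain C5, C9, C3, C6, with methylene ends at C5 and C6. Two bonds form, C6-C4 and C5-C8. C3-C9 rises to a double bond, while C6-C3, C9-C5 and C4-C8 each drop to a single bond. At the transition state of every member the reacting atoms form a ring of six atoms. C4 keeps its chlorine and C8 its formyl group, and both end up as neighbours on the new ring of the product.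

Where does the change sit relative to these atoms? C9 is itself a reacting atom, although neither new bond ends there. It is bonded directly to C5, one end of the new C5-C8, and to C3, the neighbour of C6.

As drawn, the members fall into three groups by the atom that joins the group to C9. In the methoxy member `C=CC(=C)OC` and the acetoxy member `C=CC(=C)OC(C)=O` that atom is oxygen, which carries a methyl group in the one and an acetyl group in the other. In the ethyl member `C=CC(=C)CC`, the cyclopropyl member `C=CC(=C)C1CC1` and the trifluoromethyl member `C=CC(=C)C(F)(F)F` it is carbon, bearing hydrogen in the ethyl and cyclopropyl members and three fluorine atoms in the trifluoromethyl member. In the methylsulfonyl member `C=CC(=C)S(C)(=O)=O` it is sulfur, with two oxygen atoms and a methyl group.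

How high is the barrier in each of these groups? The level is ωB97M-V/def2-TZVP//B3LYP-D3(BJ)/def2-SVP in the gas phase and the energies are given in electronic energy, unless something else is named; a barrier is counted from the separated molecules. The members are compared by their exo transition states, and the endo ones are left out. For the oxygen-linked pair, in the calculation, the barrier in electronic energy above the separated molecules at ωB97M-V/def2-TZVP//B3LYP-D3(BJ)/def2-SVP in the gas phase for the methoxy member, 21.1 kcal/mol, is higher than that for the acetoxy member, 17.4 kcal/mol. Among the carbon-linked members, the barrier in electronic energy above the separated molecules at ωB97M-V/def2-TZVP//B3LYP-D3(BJ)/def2-SVP in the gas phase for the ethyl member, 18.2 kcal/mol, and that for the cyclopropyl member, 17.9 kcal/mol, are about the same. The third carbon-linked group comes out with a 17.5 kcal/mol barrier in electronic energy above the separated molecules at ωB97M-V/def2-TZVP//B3LYP-D3(BJ)/def2-SVP in the gas phase for the trifluoromethyl member. The sulfur-linked group arrives at a 16.5 kcal/mol barrier in electronic energy above the separated molecules at ωB97M-V/def2-TZVP//B3LYP-D3(BJ)/def2-SVP in the gas phase for the methylsulfonyl member. Over all six, the computed values span a range of 4.6 kcal/mol between the lowest and the highest value of the barrier in electronic energy above the separated molecules at ωB97M-V/def2-TZVP//B3LYP-D3(BJ)/def2-SVP in the gas phase in the series.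

The next place to look is the transition state itself. By bond order is meant the Wiberg bond order in the IAO basis, by charge the IAO charge, at B3LYP-D3(BJ)/def2-SVP. Where on the path does the saddle point stand? In the optimised structures, the transition state is early in all six members.

Which of the two new bonds has come further? At the transition state of the methoxy member, C6-C4 is further along than C5-C8. For the two carbon-linked groups that bear hydrogen, at the transition state of the ethyl member, C5-C8 is less advanced than C6-C4, and at the transition state of the cyclopropyl member, C5-C8 is less advanced than C6-C4.

What distance separates C6 from C4 at the saddle point? The oxygen-linked pair has C6-C4 at 2.04 Å at the transition state of the methoxy member and C6-C4 at 2.10 Å at the transition state of the acetoxy member. The carbon-linked groups have C6-C4 at 2.09 Å at the transition state of the ethyl member, C6-C4 at 2.09 Å at the transition state of the cyclopropyl member and C6-C4 at 2.13 Å at the transition state of the trifluoromethyl member. The sulfur-linked group has C6-C4 at 2.12 Å at the transition state of the methylsulfonyl member.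

One atom deserves a look of its own: C5, the end of the diene bonded to the carbon that carries the group. What charge does it bear in each member? The oxygen-linked pair has -0.33 e on C5 at the transition state of the methoxy member and -0.27 e on C5 at the transition state of the acetoxy member. The carbon-linked groups have -0.26 e on C5 at the transition state of the ethyl member, -0.26 e on C5 at the transition state of the cyclopropyl member and -0.24 e on C5 at the transition state of the trifluoromethyl member. The sulfur-linked group has -0.24 e on C5 at the transition state of the methylsulfonyl member.

The remaining quantity belongs to the whole step, from the two separate reactants to the ring product, in which the group stays on C9 at the new double bond. In rising order of the reaction energy in electronic energy between the separate, relaxed molecules of the two sides at ωB97M-V/def2-TZVP//B3LYP-D3(BJ)/def2-SVP in the gas phase: the methylsulfonyl member, -51.5 kcal/mol, and the acetoxy member, -50.6 kcal/mol, and the trifluoromethyl member, -50.5 kcal/mol, about the same; the cyclopropyl member, -48.5 kcal/mol, and the ethyl member, -48.2 kcal/mol, and the methoxy member, -47.7 kcal/mol, about the same.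

Does the reaction energy go along with the barrier here?

Among the six members, in every pair that differs in both, the lower barrier in electronic energy above the separated molecules at ωB97M-V/def2-TZVP//B3LYP-D3(BJ)/def2-SVP in the gas phase goes with the lower reaction energy between the separate, relaxed molecules of the two sides; in two further pairs the barrier differs though the reaction energy does not.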